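`O=c1o[cH:7][cH:4][cH:2][cH:9]1.CC/[CH:8]=[CH:3]/[N+](=O)[O-]>>CC[C@H:8]1[C@@H:9]2C(=O)O[C@@H:7]([CH:4]=[CH:2]2)[C@@H:3]1[N+](=O)[O-]`

`O=c1o[cH:7][cH:4][cH:2][cH:9]1.CO/[CH:8]=[CH:3]/[N+](=O)[O-]>>CO[C@H:8]1[C@@H:9]2C(=O)O[C@@H:7]([CH:4]=[CH:2]2)[C@@H:3]1[N+](=O)[O-]`

Taken from left to right as drawn, each of the two reactions is a Diels-Alder reaction of a 2-pyrone with an alkene.

Same in both, the ethyl member and the methoxy member: the left-hand side is two separate molecules, the pyrone and an alkene with a nitro group on C3. Pyrone ring, for my own reference: carbonyl carbon, ring oxygen, C7, C4, C2, C9, then back to the carbonyl carbon. The right-hand side is one bicyclic molecule. Two bonds form, C9-C8 and C7-C3, and they close a six-membered carbocycle: C8, C9, C2, C4, C7, C3. The ring oxygen and the carbonyl carbon now make up a lactone bridge between C7 and C9. Three double bonds of the left-hand side are gone: C9-C2, C4-C7 and C8-C3 each drop to a single bond. C2-C4 rises to a double bond.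

The one changed group is the substituent on C8: an ethyl group in the ethyl member, joined through its methylene carbon, and a methoxy group in the methoxy member, joined through its oxygen. On the left-hand side it sits on alkene carbon C8; on the right-hand side, on ring carbon C8, now bonded to C9. Either way, it sits directly on an atom whose bonds change.

Neither kind of energy has structures of its own: structures and harmonic frequencies are those of B3LYP-D3(BJ)/def2-SVP; what is compared throughout is the reaction energy at B3LYP-D3(BJ)/def2-SVP in the gas phase; either member's reaction energy is a difference between the separate, relaxed molecules of the two sides: right-hand side less left-hand side; lower means further towards the negative; at 1.0 kcal/mol or less apart, two reaction energies are too close to call; zero-point correction means adding, for each molecule, the energy that its harmonic vibrations keep at absolute zero.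

In electronic energy the reaction energy of the ethyl member is -24.1 kcal/mol and that of the methoxy member -18.5 kcal/mol; the two differ by 5.6 kcal/mol, with the ethyl member the lower.

In the zero-point-corrected energy the ethyl member shows a reaction energy of -19.7 kcal/mol, the methoxy member one of -14.9 kcal/mol: a difference of 4.8 kcal/mol, and the ethyl member lies lower.

The difference, the methoxy member's reaction energy less the ethyl member's, is itself a reaction energy: that of a formal exchange, the methoxy member's reaction run forwards and the ethyl member's run backwards.

On going from electronic energy to the zero-point-corrected energy the reaction energy of the ethyl member shifts by +4.4 kcal/mol, the one of the methoxy member by +3.6 kcal/mol; the difference between the two changes by 0.8 kcal/mol, from +5.6 kcal/mol to +4.8 kcal/mol.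

In this class, where 168 pairs of 123 reactions are counted, a reaction energy shifts by 4.7 kcal/mol in the median, a difference by 0.2 kcal/mol (sizes only); eight in ten differences change by 0.3 kcal/mol at most; 118 pairs can be ranked in electronic energy, and in the zero-point-corrected energy the ranking is unchanged in 109, reversed in none and lost, as too close, in 9; the pairs counted for the class include this pair.

For one more pair from the class, no correction is applied: the difference in electronic energy is taken over in the zero-point-corrected energy, and eight times out of ten that misses by 0.3 kcal/mol or less; the lower member stays the lower in 109 of 118 pairs that can be ranked; single reaction energies are shifted at least twice as much, 4.7 kcal/mol against 0.2 kcal/mol in the median; the counts compare one setting with the other and give no verdict on the harmonic treatment.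

In this pair the difference changes by 0.8 kcal/mol, outside the rule's 0.3 kcal/mol; the ethyl member stays the lower member, in electronic energy and in the zero-point-corrected energy.

How often such an estimate holds was counted on some computed cases of the class; for further cases it may hold less often.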